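A: Here is the step as drawn: `C[C@@H:4]1[CH:1]=[C:9](c2ccc(F)cc2)[CH2:2][N:7]=[N:3]1>>C/[CH:4]=[CH:1]/[C:9](c1ccc(F)cc1)=[CH2:2].[N:7]#[N:3]`. The forecaster thought at once of dinitrogen: expelling it should give a strong drive.

B: What can be read off the drawing itself?

A: The ring has six members. It runs through C4, C1, C9, C2, N7 and N3, with one double bond between C1 and C9 and another between N7 and N3. C4 bears a methyl group, C9 bears the fluorophenyl group, and C2 is a methylene. C4-N3 and C2-N7 are the two bonds that break. Read off the drawing, C4-C1 and C9-C2 rise to double bonds, C1-C9 drops to a single bond, and N7-N3 ends as the triple bond of dinitrogen. As drawn, from left to right, this step is a retro-Diels-Alder loss of dinitrogen from a 3,6-dihydropyridazine to a diene.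

B: Where did that drive put the transition state in the forecast?

A: The forecaster reasoned that the drive should pull the transition state toward the reactant. It argued that the two carbon-nitrogen bonds would still have to stretch well past their normal length before the new pi bonds paid off. The forecaster concluded that the transition state should be central.

B: And how high a barrier did it look for?

A: The forecaster judged that the ring should need moderate heating, and that the barrier should be of the height that goes with such heating.

B: Would the methyl group separate the two breaking bonds?

A: The forecaster reasoned that the methyl group on C4 should weaken C4-N3. That bond was expected to be the longer of the two at the transition state, with C2-N7 on the unsubstituted methylene trailing it.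

B: Now the calculation. What kind of saddle point does it reach?

A: The optimised structure has a single imaginary frequency of 517i cm-1. The path has a single stage. Of the stretching of the two breaking bonds in the imaginary mode, C4-N3 makes up 50%, and of the stretching of the two breaking bonds in the imaginary mode, C2-N7 makes up 50%.

B: Take C4-N3 on its own.

A: Along the path the calculation shows C4-N3 measuring 1.52 Å at the reactant end of the path, then C4-N3 measuring 1.89 Å at the transition state. The forecast of 2.25 Å for C4-N3 was 0.36 Å too long.

B: And the methylene side of the ring?

A: There the geometry has C2-N7 measuring 1.50 Å at the reactant end of the path, then C2-N7 measuring 1.77 Å at the transition state. For this bond, the forecast of 2.05 Å for C2-N7 was 0.28 Å too long.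

B: How high is the climb to this geometry?

A: Energies are given in free energy (harmonic, 1 M) at B3LYP-D3(BJ)/def2-TZVP//B3LYP-D3(BJ)/def2-SVP in the gas phase, unless something else is named, and a barrier is counted from the minimum at the reactant end of the path. Keeping the structures of the saddle point and of the minima on both sides as B3LYP-D3(BJ)/def2-SVP gave them, the barrier in free energy (harmonic, 1 M) above the minimum at the reactant end of the path in the gas phase is 7.1 kcal/mol at B3LYP-D3(BJ)/def2-SVP, 9.2 kcal/mol at M06-2X/6-311+G(d,p), 9.8 kcal/mol at M06-2X/6-31G(d), 11.0 kcal/mol at ωB97X-D/6-311+G(d,p) and 5.5 kcal/mol at B3LYP-D3(BJ)/def2-TZVP. The blind forecast of 30.0 kcal/mol for the barrier in free energy (harmonic, 1 M) above the minimum at the reactant end of the path at B3LYP-D3(BJ)/def2-TZVP//B3LYP-D3(BJ)/def2-SVP in the gas phase was 24.5 kcal/mol too high.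

B: And what lies across the saddle point?

A: The whole step comes with a -45.8 kcal/mol reaction energy in free energy (harmonic, 1 M) between the minima at the two ends of the path at B3LYP-D3(BJ)/def2-TZVP//B3LYP-D3(BJ)/def2-SVP in the gas phase.

B: What happens to the barrier with a continuum around the molecule?

A: Going from the gas phase to a conductor-like polarizable continuum model of acetonitrile at B3LYP-D3(BJ)/def2-SVP, in electronic energy, raises the barrier, counted from the reactant at its lowest located minimum, by 1.8 kcal/mol. Going from the gas phase to the SMD (solvation model based on density) continuum model of acetonitrile at B3LYP-D3(BJ)/def2-SVP, in electronic energy, raises the barrier, counted from the reactant at its lowest located minimum, by 2.4 kcal/mol. Going from the gas phase to the SMD (solvation model based on density) continuum model of toluene at B3LYP-D3(BJ)/def2-SVP, in electronic energy, raises the barrier, counted from the reactant at its lowest located minimum, by 1.3 kcal/mol.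

B: Back to the saddle point. What do the bonds look like there?

A: Bond orders are Wiberg bond orders in the IAO basis and charges are IAO charges, at B3LYP-D3(BJ)/def2-SVP. The breaking bonds carry a C4-N3 bond order of 0.54 at the transition state and a C2-N7 bond order of 0.63. The carbon chain shows a C4-C1 bond order of 1.29, a C9-C2 bond order of 1.23 and a C1-C9 bond order of 1.51, and the nitrogen pair has an N7-N3 bond order of 2.34.

B: And the charges on the atoms of the breaking bonds?

A: The path has N7 with a charge of -0.09 e at the reactant end of the path, then N7 with a charge of -0.06 e at the transition state. At the other nitrogen it has N3 with a charge of -0.10 e at the reactant end of the path, then N3 with a charge of -0.08 e at the transition state. The methyl-bearing carbon comes with C4 with a charge of -0.04 e at the reactant end of the path, then C4 with a charge of -0.06 e at the transition state. The methylene carbon comes with C2 with a charge of -0.19 e at the reactant end of the path, then C2 with a charge of -0.21 e at the transition state.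

B: How far have the two breaking bonds come, then?

A: C4-N3 stands at 42% of its change in bond order, and C2-N7 stands at 34% of its change in bond order. On average the two breaking bonds stand at 38% of their change in bond order. The blind forecast that the transition state would be central does not hold: the saddle point is early.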